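Which way round do `C=CCN=[N+]=[N-]` and `C=C(C)[N+](=O)[O-]` join, and how can I tell the two ways apart?

Let us begin with what both ways share, and take the molecules one at a time. In `C=CC[N:6]=[N+:1]=[N-:9]` the three nitrogens form a chain that runs N6, N1, N9. N6 carries the allyl group, N1 stands in the middle, and N9 is the bare end of the chain. In `C[C:8]([N+](=O)[O-])=[CH2:7]` the double bond joins C7 and C8. C7 is a methylene end, and C8 carries the methyl group and the nitro group. Whichever way the two molecules meet, each end of the nitrogen chain takes one of the two carbons, and two new bonds form. C7-C8 and N6-N1 each drop to a single bond in both cases. Both products are drawn with a five-membered ring, made of three nitrogens and two carbons.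

The fork lies in which carbon goes to which nitrogen. One way is `C=CC[N:6]=[N+:1]=[N-:9].C[C:8]([N+](=O)[O-])=[CH2:7]>>C=CC[N:6]1[N:1]=[N:9][C@:8](C)([N+](=O)[O-])[CH2:7]1`. Here N6 bonds to C7 and N9 bonds to C8, which gives `C=CCN1C[C@@](C)([N+](=O)[O-])N=N1`. Look at where the groups have gone: the carbon with the methyl and nitro groups now stands on the bare end of the nitrogen chain. This is the substituted carbon at terminal nitrogen path. The other way is `C=CC[N:6]=[N+:1]=[N-:9].C[C:8]([N+](=O)[O-])=[CH2:7]>>C=CC[N:6]1[N:1]=[N:9][CH2:7][C@@:8]1(C)[N+](=O)[O-]`. Here N6 bonds to C8 and N9 bonds to C7, which gives `C=CCN1N=NC[C@@]1(C)[N+](=O)[O-]`. Now the carbon with the methyl and nitro groups is bonded to the nitrogen that holds the allyl group. This is the substituted carbon at substituted nitrogen path.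

That leaves three questions open. How far apart are the atoms of each new bond at each transition state? How high is each barrier? And in what do the two transition states differ?

One convention before we look at the atoms: by bond order is meant the Wiberg bond order in the IAO basis, by charge the IAO charge, at B3LYP-D3(BJ)/def2-SVP.

Take the substituted carbon at terminal nitrogen path. Two distances describe its transition state, one for each new bond. In the optimised structure, N9-C8 at the transition state of the substituted carbon at terminal nitrogen path, 2.27 Å, is longer than N6-C7, 2.04 Å.

Now turn to the substituted carbon at substituted nitrogen path. The carbons have exchanged their nitrogen partners, and on the drawing N6-N1 drops to a single bond as well. At the transition state of this path the reacting atoms form a ring of five atoms. The calculation finds that N6-C8 at the transition state of the substituted carbon at substituted nitrogen path, 2.15 Å, is longer than N9-C7, 2.03 Å.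

With both structures in view, we can come to the heights. Energies are given in electronic energy at ωB97M-V/def2-TZVP//B3LYP-D3(BJ)/def2-SVP in the gas phase, unless something else is named, and a barrier is counted from the separated molecules. Going from the substituted carbon at terminal nitrogen path to the substituted carbon at substituted nitrogen path raises the barrier in electronic energy above the separated molecules at ωB97M-V/def2-TZVP//B3LYP-D3(BJ)/def2-SVP in the gas phase by 1.9 kcal/mol, from 15.5 kcal/mol to 17.4 kcal/mol.

Here is the verdict on the two routes. The substituted carbon at terminal nitrogen path is favoured over the substituted carbon at substituted nitrogen path, of the paths computed.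

What sets the two transition states apart? Start with the two carbons, the atoms that have changed partners. One saddle point has C7 with a charge of -0.22 e at the transition state of the substituted carbon at terminal nitrogen path and C8 with a charge of 0.02 e. The other has C7 with a charge of -0.27 e at the transition state of the substituted carbon at substituted nitrogen path and C8 with a charge of 0.07 e.

And the two ends of the nitrogen chain? The two paths are about the same in the charge on N6 and the charge on N9, all at the transition state.

Where along its path does each saddle point stand? In the calculation, the transition state is early in both paths.

What about the two products? For these two rings, the reaction energy in electronic energy between the separate, relaxed molecules of the two sides at ωB97M-V/def2-TZVP//B3LYP-D3(BJ)/def2-SVP in the gas phase on the substituted carbon at terminal nitrogen path, -31.1 kcal/mol, is higher than that on the substituted carbon at substituted nitrogen path, -32.8 kcal/mol.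

One pair of numbers remains for you to set beside the gap we met above. The barrier in electronic energy above the separated molecules at B3LYP-D3(BJ)/def2-SVP in the gas phase on the substituted carbon at terminal nitrogen path, 8.3 kcal/mol, is lower than that on the substituted carbon at substituted nitrogen path, 9.8 kcal/mol.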